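At the reactant end of the path stands the sulfonium ylide `CC(C)[S@+](C)[CH-]C#N`, and the whole reaction as drawn is `C[CH:6]([CH3:8])[S@+:5](C)[CH-:3]C#N>>C[CH:6]=[CH2:8].C[S:5][CH2:3]C#N`. S5 carries the positive formal charge and three carbon substituents: a methyl group, C6 of an isopropyl group, and C3. C3 carries the negative formal charge, one hydrogen besides the bond to S5, and the cyano group. C8 is one of the two methyl carbons on C6, and H8 is one of the hydrogens on C8. The named atoms therefore form a chain of five: C3, S5, C6, C8, H8.

As drawn, from left to right, this step is an alpha',beta elimination of a free sulfonium ylide over five centres, the ylide carbon taking the beta hydrogen, giving an alkene and a sulfide.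

The two products are `[CH2:8]=[CH:6]C` and `C[S:5][CH2:3]C#N`. In the alkene, C6 and C8 are joined by the double bond. In the sulfide, S5 keeps its methyl group and its bond to C3, and C3 now carries the former H8 beside the cyano group. Both formal charges are gone from the drawn products. Comparing the two sides, H8 moves from C8 to C3: H8-C3 forms, while H8-C8 and C6-S5 break. C8-C6 rises to a double bond. Two bonds therefore break and one forms, and the path has to tell how these changes are arranged.

Unless the sentence names something else, read every energy as electronic energy at B3LYP-D3(BJ)/def2-SVP in the gas phase and every barrier as measured from the minimum at the reactant end of the path. Bond orders are Wiberg bond orders in the IAO basis.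

The atoms to watch are H8, on C8, and C6, on S5. In the calculation, 26% into the stretch of the path in which the bonds change, the electronic energy at B3LYP-D3(BJ)/def2-SVP in the gas phase stands at 9.9 kcal/mol above the minimum at the reactant end of the path; H8-C3 is 2.14 Å long (bond order 0.06), H8-C8 is 1.12 Å long (0.89), C6-S5 is 2.16 Å long (0.62).

Where does the transition state lie? 61% of the stretch of the path in which the bonds change lies before the transition state.

How far have the changing bonds come at that saddle point? Early or late is judged here by the bond orders: on average the three forming and breaking bonds have come 42% of their way at the transition state (early under 40%, late over 60%), which makes it central; the place on the way, in per cent of the stretch, is a second measure.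

How high is the transition state? The calculation gives a barrier that comes to 17.6 kcal/mol in electronic energy above the minimum at the reactant end of the path at B3LYP-D3(BJ)/def2-SVP in the gas phase. Beside it stands a barrier that comes to 27.9 kcal/mol in electronic energy above the minimum at the reactant end of the path at ωB97M-V/def2-TZVP//B3LYP-D3(BJ)/def2-SVP in the gas phase.

Do H8-C8 and H8-C3, the two bonds at the migrating hydrogen, change together or one after the other? Along the path H8-C8 and H8-C3 change together. Along the path the bonds change in one stage.

How does C6-S5 stand beside these two bonds at the transition state? C6-S5 is further along than H8-C8 at the transition state, and at the transition state, H8-C3 is less advanced than C6-S5.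

Beyond the transition state, the bonds to look at are again H8-C3 and C6-S5, now on the side of the products. On the computed path, 100% into the stretch of the path in which the bonds change, the electronic energy at B3LYP-D3(BJ)/def2-SVP in the gas phase stands at 6.2 kcal/mol below the minimum at the reactant end of the path; H8-C3 is 1.11 Å long (bond order 0.87), H8-C8 is 2.03 Å long (0.04), C6-S5 is 2.79 Å long (0.06).

The point at 100% of that stretch is not the path's end: its energy stands 10.7 kcal/mol above the minimum at the product end of the path. The step has a reaction energy that comes to -16.9 kcal/mol in electronic energy between the minima at the two ends of the path at B3LYP-D3(BJ)/def2-SVP in the gas phase.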